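`C1CCC(C[S@@H+:7][SiH2-:8])C1>>C1CCC(C[S:7][SiH3:8])C1`

`COc1ccccc1C[S@@H+:7][SiH2-:8]>>COc1ccccc1C[S:7][SiH3:8]`

Taken from left to right as drawn, each of the two reactions is a shift of a hydrogen from sulfur to silicon in the Lewis adduct of a silylene with a single thiol molecule, the second half of the insertion into the S-H bond, computed in the gas phase.

Both reactions share one working end: a methylene carbon bonded to sulfur S7, and S7 bonded to silicon Si8. On the left-hand side of the cyclopentyl member and of the 2-methoxyphenyl member, S7 has three bonds, to the methylene carbon, to Si8 and to H7, and it bears a formal positive charge. Si8 has three bonds, to S7 and to two hydrogens of its own, and it bears a formal negative charge. On the right-hand side, both formal charges are gone. S7 has two bonds, and Si8 has four, which makes it a silyl group with three hydrogens. The new bond on the right-hand side is Si8-H7, and the bond that is lost is S7-H7.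

The changed group hangs on the methylene carbon. In the cyclopentyl member it is a saturated ring of five carbons, joined through one ring carbon. In the 2-methoxyphenyl member it is a benzene ring, with a methoxy group on the ring carbon next to the point of attachment. On each side of both reactions, this group sits further off from the reacting atoms, with the methylene carbon between it and S7.

Two reaction energies within 1.0 kcal/mol of each other are too close to call; otherwise the more negative one is named as the lower; a reaction energy is, for both members, the difference between the reactant and the product, each at its lowest located minimum, left-hand side subtracted from right-hand side; the four reaction energies are electronic energies, computed at B3LYP-D3(BJ)/def2-SVP; the same structures, those optimised in the gas phase, are used in both media.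

For the reaction energy in the gas phase the calculation returns -42.3 kcal/mol for the cyclopentyl member and -42.8 kcal/mol for the 2-methoxyphenyl member: a difference of 0.5 kcal/mol, too close to call.

Taken in a conductor-like polarizable continuum model of acetonitrile, the reaction energy is -37.8 kcal/mol in the cyclopentyl member's case and -38.9 kcal/mol in the 2-methoxyphenyl member's; the 2-methoxyphenyl member's reaction energy is the lower of the two, by 1.1 kcal/mol.

Subtracting the cyclopentyl member's reaction energy from the 2-methoxyphenyl member's gives the energy of a formal exchange: the 2-methoxyphenyl member's reaction forwards, the cyclopentyl member's backwards.

As the medium changes, the cyclopentyl member's reaction energy shifts by +4.5 kcal/mol, the 2-methoxyphenyl member's by +3.9 kcal/mol; that takes the difference from -0.5 kcal/mol to -1.1 kcal/mol: a change of 0.6 kcal/mol.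

In this class, where 123 pairs of 117 reactions are counted, this change of medium shifts a reaction energy by 4.3 kcal/mol and the difference within a pair by 0.5 kcal/mol, median sizes; in eight pairs out of ten the difference changes by at most 0.9 kcal/mol; 60 pairs can be ranked in the gas phase, and in the conductor-like model of acetonitrile the ranking is unchanged in 38, reversed in none and lost, as too close, in 22; this pair is one of the pairs counted for the class.

If a pair is a new one of this class, take the difference as it stands in the gas phase and use that value in the conductor-like model of acetonitrile: eight pairs out of ten stay within 0.9 kcal/mol; the ranking is kept in 38 of 60 ranked pairs; single reaction energies are shifted at least twice as much, 4.3 kcal/mol against 0.5 kcal/mol in the median; what is measured is the change of medium, not the error of the continuum model.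

Carried over unchanged, this pair's difference would be off by 0.6 kcal/mol, within the 0.9 kcal/mol allowed; and a ranking is possible in the conductor-like model of acetonitrile (the 2-methoxyphenyl member lower) but not in the gas phase.

How often such an estimate holds was counted on some computed cases of the class; for further cases it may hold less often.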